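Drawn out, the methoxymethyl member is `COC[N:6]=[N+:4]=[N-:7].CC[C:3](C)=[CH2:1]>>CC[C@:3]1(C)[N:7]=[N:4][N:6](COC)[CH2:1]1` and the methylsulfonyl member is `CS(=O)(=O)[N:6]=[N+:4]=[N-:7].CC[C:3](C)=[CH2:1]>>CC[C@:3]1(C)[N:7]=[N:4][N:6](S(C)(=O)=O)[CH2:1]1`. In both, `[CH2:1]=[C:3](C)CC` has two hydrogens on C1 and a methyl and an ethyl group on C3. The azide chain runs N6, N4, N7, with the formal plus charge on N4 and the formal minus on N7. The varied group sits directly on N6, an atom that gains a bond. The methoxymethyl group joins N6 through carbon, with its oxygen one atom out; the methylsulfonyl group joins N6 through sulfur, which bears two oxygens and a methyl. N6-C1 forms, N7-C3 forms, C1-C3 and N4-N6 each drop to a single bond, and a five-membered ring closes.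

The forecaster reasoned that the alkene would use its filled pi orbital on the empty orbital of the azide. It argued that a group lowering that empty orbital should pull the barrier down. It thought the methylsulfonyl group would drain density from the azide and lower its acceptor orbital. It thought the methoxymethyl group would push some density toward N6 and leave the azide a weaker acceptor. The forecaster expected the methylsulfonyl azide to have the lower barrier, and it guessed a definite gap between the two members.

Before any numbers, note that energies are given in electronic energy at ωB97M-V/def2-TZVP//B3LYP-D3(BJ)/def2-SVP in the gas phase and a barrier is counted from the separated molecules, unless something else is named. The blind forecast that the methylsulfonyl member would have the lower barrier holds: the barrier in electronic energy above the separated molecules at ωB97M-V/def2-TZVP//B3LYP-D3(BJ)/def2-SVP in the gas phase for the methylsulfonyl member, 20.6 kcal/mol, is lower than that for the methoxymethyl member, 21.9 kcal/mol. As for the size of the gap, the blind forecast of 4.0 kcal/mol for the gap by which the methylsulfonyl member would lie below the other, both barriers taken in electronic energy above the separated molecules at ωB97M-V/def2-TZVP//B3LYP-D3(BJ)/def2-SVP in the gas phase, came out 2.7 kcal/mol too large. With the swap of the group on N6, the barrier in electronic energy above the separated molecules at ωB97M-V/def2-TZVP//B3LYP-D3(BJ)/def2-SVP in the gas phase of the methoxymethyl member lies 1.3 kcal/mol above that of the methylsulfonyl member.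

Now the two transition states. At each one the reacting atoms form a ring of five atoms. The varied group stands on N6. The next bond to ask about is N6-C1, then N7-C3 at the other end of the azide. Lengths for the methoxymethyl structure come out like this: N6-C1 at the transition state of the methoxymethyl member, 2.16 Å, and N7-C3, 2.16 Å, are about the same. Then the methylsulfonyl side: N6-C1 at the transition state of the methylsulfonyl member, 2.19 Å, and N7-C3, 2.17 Å, are about the same.

For how far the bonds have changed, by bond order is meant the Wiberg bond order in the IAO basis, at B3LYP-D3(BJ)/def2-SVP. Setting the two structures side by side, the two members are about the same in the N6-C1 distance, the N7-C3 distance, the mean share of their change in bond order that the two forming bonds have made and the synchronicity, all at the transition state. As for the place on the path, the transition state is early in both members.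

The step ends at the closed ring, and there the reaction energy in electronic energy between the separate, relaxed molecules of the two sides at ωB97M-V/def2-TZVP//B3LYP-D3(BJ)/def2-SVP in the gas phase for the methoxymethyl member, -33.5 kcal/mol, is lower than that for the methylsulfonyl member, -31.8 kcal/mol. One check on the barrier pair remains: the barrier in electronic energy above the separated molecules at B3LYP-D3(BJ)/def2-SVP in the gas phase for the methoxymethyl member, 15.3 kcal/mol, is higher than that for the methylsulfonyl member, 13.5 kcal/mol.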